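`C[C:10](=[O:3])[CH:2]=[C:7]=[O:6].FC(F)(F)[CH:4]=[O:8]>>C[C:10]1=[CH:2][C:7](=[O:6])[O:8][C@@H:4](C(F)(F)F)[O:3]1`

`C[C:10](=[O:3])[CH:2]=[C:7]=[O:6].[CH2:4]=[O:8]>>C[C:10]1=[CH:2][C:7](=[O:6])[O:8][CH2:4][O:3]1`

The two reactions shown share their class: either one, taken from left to right as drawn, is a [4+2] cycloaddition of an alpha-oxoketene with a carbonyl compound to a 1,3-dioxin-4-one.

One group is all that separates these two drawings: the trifluoromethyl member has a trifluoromethyl group on C4 where the hydrogen member has a hydrogen. The left-hand side of each reaction holds two separate molecules. One is the alpha-oxoketene, a chain running from O3 through C10 and C2 to C7 and O6, with a methyl group on C10. The other is the aldehyde, with C4 as its carbonyl carbon and O8 as its oxygen: trifluoroacetaldehyde in the trifluoromethyl member, formaldehyde in the hydrogen member. The right-hand side of each holds one molecule, a six-membered ring made of O3, C4, O8, C7, C2 and C10. In both reactions the ring has two new bonds, O3-C4 and C7-O8. Three double bonds of the left-hand side are gone: O3-C10 drops to a single bond, C2-C7 drops to a single bond, and C4-O8 drops to a single bond. C10-C2 rises to a double bond. On the left-hand side the changed group sits on the carbonyl carbon C4. On the right-hand side it sits on that same atom, now the ring carbon between O3 and O8. In both drawings, then, it sits directly on an atom whose bonds change.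

Structures are not part of the comparison: reactants and products are those optimised at B3LYP-D3(BJ)/def2-SVP for both levels; the four reaction energies are electronic energies, computed for the gas phase; reaction energies are ranked with their signs, the more negative being the lower, and not ranked at 1.0 kcal/mol or less apart; for both members the reaction energy is taken between the separate, relaxed molecules of the two sides, right-hand side less left-hand side.

At B3LYP-D3(BJ)/def2-SVP, -36.3 kcal/mol is computed as the reaction energy of the trifluoromethyl member, -36.9 kcal/mol as that of the hydrogen member: a difference of 0.6 kcal/mol, too close to call.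

Taken at B3LYP-D3(BJ)/def2-TZVP, the reaction energy is -27.9 kcal/mol in the trifluoromethyl member's case and -30.6 kcal/mol in the hydrogen member's; the difference comes to 2.7 kcal/mol, and the lower value belongs to the hydrogen member.

The difference, the hydrogen member's reaction energy less the trifluoromethyl member's, is itself a reaction energy: that of a formal exchange, the hydrogen member's reaction run forwards and the trifluoromethyl member's run backwards.

On going from B3LYP-D3(BJ)/def2-SVP to B3LYP-D3(BJ)/def2-TZVP the reaction energy of the trifluoromethyl member shifts by +8.4 kcal/mol, the one of the hydrogen member by +6.3 kcal/mol; the difference reads -0.6 kcal/mol at B3LYP-D3(BJ)/def2-SVP and -2.7 kcal/mol at B3LYP-D3(BJ)/def2-TZVP and so changes by 2.1 kcal/mol.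

For 824 counted pairs from 468 reactions of the class, a pair's difference changes by a median of 0.5 kcal/mol, against 7.5 kcal/mol for a reaction energy alone, both as sizes; in eight pairs out of ten the change is 1.0 kcal/mol or less; 551 pairs can be ranked at B3LYP-D3(BJ)/def2-SVP, and at B3LYP-D3(BJ)/def2-TZVP the ranking is unchanged in 502, reversed in none and lost, as too close, in 49; the pairs counted for the class include this pair.

For one more pair from the class, take the difference as it stands at B3LYP-D3(BJ)/def2-SVP and use that value at B3LYP-D3(BJ)/def2-TZVP: eight pairs out of ten stay within 1.0 kcal/mol; the ranking is kept in 502 of 551 ranked pairs; single reaction energies are shifted at least twice as much, 7.5 kcal/mol against 0.5 kcal/mol in the median; what is measured is the change of level, not the error of either level.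

Carried over unchanged, this pair's difference would be off by 2.1 kcal/mol, outside the 1.0 kcal/mol allowed; no ranking can be given at B3LYP-D3(BJ)/def2-SVP; at B3LYP-D3(BJ)/def2-TZVP the hydrogen member is the lower.

How often such an estimate holds was counted on some computed cases of the class; for further cases it may hold less often.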